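`C[C:7]([CH3:9])=[CH:6]/[CH:4]=[N:1]/c1cccc(Cl)c1>>C[C:7](=[CH2:9])/[CH:6]=[CH:4]\[NH:1]c1cccc(Cl)c1`

`C[C:7]([CH3:9])=[CH:6]/[CH:4]=[N:1]/C1CC1>>C[C:7](=[CH2:9])/[CH:6]=[CH:4]\[NH:1]C1CC1`

Taken from left to right as drawn, each of the two reactions is a [1,5] sigmatropic shift of hydrogen from a methyl group, cis to the imine carbon and facing the lone pair of nitrogen, to the nitrogen of a 1-azadiene, giving a dienamine.

The single change between the two structures is the group on N1: a 3-chlorophenyl ring in the 3-chlorophenyl member, a cyclopropyl ring in the cyclopropyl member. On the left-hand side of each reaction stands the azadiene, with N1 double-bonded to C4, C4 joined to C6, C6 double-bonded to C7, and two methyl groups on C7, one of them the carbon C9 that carries H9. On the right-hand side stands the dienamine, with the former H9 on N1 and C9 a methylene end on C7. In each reaction the bond H9-N1 is new on the right-hand side and the bond H9-C9 is gone. C9-C7 rises to a double bond, C6-C4 rises to a double bond, C7-C6 drops to a single bond and C4-N1 drops to a single bond. The changed group stands directly on N1 on both sides: an imine nitrogen with no hydrogen on the left-hand side, a nitrogen bearing H9 on the right-hand side. In the 3-chlorophenyl member the chlorine stands on the ring, with one ring carbon between it and the carbon bonded to N1.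

For both members the reaction energy is taken between the reactant and the product, each at its lowest located minimum, right-hand side less left-hand side; reactants and products keep their gas-phase structures, and the solvent model is applied to these in a single-point calculation; the four reaction energies are electronic energies, computed at B3LYP-D3(BJ)/def2-SVP; which member has the lower, that is the more negative, reaction energy is said only for differences above 1.0 kcal/mol. In the gas phase the 3-chlorophenyl member shows a reaction energy of 1.5 kcal/mol, the cyclopropyl member one of 6.0 kcal/mol; the difference comes to 4.5 kcal/mol, and the lower value belongs to the 3-chlorophenyl member. The 3-chlorophenyl member's reaction energy in a conductor-like polarizable continuum model of acetonitrile amounts to 0.5 kcal/mol, the cyclopropyl member's to 6.7 kcal/mol, so that the 3-chlorophenyl member lies 6.2 kcal/mol lower. The difference, the cyclopropyl member's reaction energy less the 3-chlorophenyl member's, is what a formal exchange would cost or give: the cyclopropyl member's reaction forwards together with the 3-chlorophenyl member's backwards. On going from the gas phase to the conductor-like model of acetonitrile the reaction energy of the 3-chlorophenyl member shifts by -1.0 kcal/mol, the one of the cyclopropyl member by +0.7 kcal/mol: the difference goes from +4.5 kcal/mol to +6.2 kcal/mol, a change of 1.7 kcal/mol. In this class, where 146 pairs of 120 reactions are counted, by size, reaction energies shift by 0.7 kcal/mol in the median and differences change by 0.9 kcal/mol; eight in ten differences change by no more than 1.9 kcal/mol; a lower member is named in the gas phase in 95 pairs; in the conductor-like model of acetonitrile that member stays lower in 87, gives way in none, and the call is too close in 8; this pair was itself counted for the class. If a further pair from the class is to be judged, no correction is applied: the difference in the gas phase is taken over in the conductor-like model of acetonitrile, and eight times out of ten that misses by 1.9 kcal/mol or less; the lower member stays the lower in 87 of 95 pairs that can be ranked; in this class one reaction energy alone shifts no more than a difference changes: 0.7 kcal/mol against 0.9 kcal/mol in the median; what is measured is the change of medium, not the error of the continuum model. In this pair the difference changes by 1.7 kcal/mol, within the rule's 1.9 kcal/mol; in the gas phase as in the conductor-like model of acetonitrile, the lower reaction energy belongs to the 3-chlorophenyl member.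

How often such an estimate holds was counted on some computed cases of the class; for further cases it may hold less often.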